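Notes to self on this step: `c1cc(ccc1CSC(c1n(C)nc([c:6]1[Cl:5])C)=O)C(C)(C)C.C[S-:9]>>c1cc(ccc1CSC(c1[c:6](c(C)nn1C)[S:9]C)=O)C(C)(C)C.[Cl-:5]`.

The forecaster thought that C6 would be a poor site for attack because it judged this the most electron-rich carbon of the pyrazole. In kind, the step is an attack of an anion at an aromatic carbon that bears a halogen. The ring is five-membered with two adjacent nitrogens, and the thioester group stands on the ring carbon beside C6. C6-S9 forms and C6-Cl5 breaks.

Back to the forecaster's thinking. It reasoned that the ring nitrogens could not take up the negative charge from attack at C6. The forecaster thought the only real help would come from the neighbouring thioester carbonyl, which should pass the charge onto its oxygen. The forecaster judged that one such group should do little for an anionic adduct. Chloride was expected to be a good leaving group once C6 became tetrahedral. The thiolate should be a soft and fairly weak base, and the ring would have to pay for lost conjugation at the transition state. The forecaster concluded that these points would fix its figure for the barrier.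

For the transition state, the forecaster pictured a compact structure. It expected C6-Cl5 to be noticeably stretched there, and it expected C6-S9 to be longer than a finished aryl sulfide bond.

Now the calculation. Both geometries and energies were produced by OrbMol v2, which is a neural network potential. The scale is gas-phase electronic energy, from the partners' complex.

First, how high is the climb? The computation shows a 12.5 kcal/mol barrier. The blind forecast of 24.0 kcal/mol for the barrier came out 11.5 kcal/mol too high. The energy balance of the step is a reaction energy of -27.7 kcal/mol, from start to end of the path, where the products remain together as one complex. Just one starting conformer and arrangement of the partners was followed.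

On to the geometry. GFN2-xTB yielded charges and Wiberg bond orders.

How far have the two bonds changed at the transition state? The optimised structure there has a C6-S9 bond order of 0.40 at the saddle, beside a C6-Cl5 bond order of 0.92.

Next, the new bond in lengths. The product side has a C6-S9 distance of 1.76 Å at the path's product end, and the saddle point has C6-S9 at 2.34 Å in the transition structure. The forecast of 2.20 Å for C6-S9 turned out 0.14 Å too short.

Now the bond to chlorine. The reactant side shows C6-Cl5 at 1.71 Å at the path's start, and the saddle point shows a C6-Cl5 length of 1.78 Å at the transition state. The forecast of 2.10 Å for C6-Cl5 ended up 0.32 Å too long. The potential was trained to match ωB97M-V with def2-TZVPD. A fit to DFT on related steps lowered the energy of the saddle point by three tenths of a kcal/mol.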